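`COC(=O)[C:9](C#N)=[N+:1]=[N-:5].NC(=O)[CH:3]=[CH2:6]`

Which bonds are made and which are lost when the two molecules of this step combine, and what does each reacting atom carry on the product side?

On the left, C9 of `COC(=O)[C:9](C#N)=[N+:1]=[N-:5]` carries a methyl ester group and a cyano group, and it is doubly bonded to N1, the central nitrogen of the diazo unit, with N5 at the end of that unit. N1 bears the formal positive charge and N5 the formal negative charge. The other reactant, `NC(=O)[CH:3]=[CH2:6]`, has an amide group on C3, and C6 is the methylene end of its carbon-carbon double bond. On the right stands `COC(=O)[C@:9]1(C#N)[N:1]=[N:5][CH2:6][C@@H:3]1C(N)=O`, one molecule with a ring of five atoms. As drawn, from left to right, this step is a 1,3-dipolar cycloaddition of a diazo compound to an alkene.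

Two bonds form: C9-C3 joins the diazo carbon to the alkene carbon that bears the amide group, and N5-C6 joins the terminal nitrogen to the methylene end. C9-N1 drops to a single bond, and C3-C6 drops to a single bond. The product ring runs C9, N1, N5, C6, C3, with a double bond linking N1 to N5. The formal charges on N1 and N5 are gone. In the product, C9 bears no hydrogen, C3 bears one and C6 bears two. C9 and C3 are both drawn as stereocentres.

Reaction energies are differences between the separate, relaxed molecules of the two sides; the geometries come from B3LYP-D3(BJ)/def2-SVP and stay the same at both levels; electronic energies in the gas phase are used throughout. The reaction energy of this step is -23.9 kcal/mol at B3LYP-D3(BJ)/def2-SVP, -28.6 kcal/mol at ωB97M-V/def2-TZVP: the reaction energy shifts by -4.7 kcal/mol. Within the class, over 719 counted steps, the shift has its median at -5.9 kcal/mol; -7.4 kcal/mol to -4.4 kcal/mol holds eight of ten; among those counted, this step lies inside that span. As to a further step of the class, the estimate of the reaction energy at ωB97M-V/def2-TZVP is the value at B3LYP-D3(BJ)/def2-SVP less 5.9 kcal/mol, give or take 1.5 kcal/mol, that span's farthest reach from its median; the margin is on the shift between the two levels alone, not on how accurate either level is. For this step the rule yields -23.9 kcal/mol less 5.9 kcal/mol, that is -29.8 kcal/mol; the calculation at ωB97M-V/def2-TZVP has -28.6 kcal/mol, a gap of 1.2 kcal/mol, inside the margin.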